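What does this step do to its atoms, and what can I carry from it to a further step of the same kind?

Start with the groups around the reacting atoms in `CC1(C)C[C@H:4]2[C:9](=O)[O:3][C@@H:2]1[CH:5]=[CH:7]2>>O=[C:9]=[O:3].CC1(C)C[CH:4]=[CH:7][CH:5]=[CH:2]1`: C2 carries one hydrogen and is bonded to the ring carbon with the two methyl groups, while C4 carries one hydrogen and is bonded to a methylene carbon. The step drawn here, read from left to right, is a retro-Diels-Alder loss of carbon dioxide from the bicyclic adduct of a 2-pyrone and an alkene.

The molecule on the left is a bicyclic lactone with C2 and C4 as its bridgeheads. Three bridges of two atoms join them: O3 and C9, where C9 also carries a carbonyl oxygen; C5 and C7, linked by a double bond; and the methylene carbon with the dimethyl carbon. On the right stand two molecules. Carbon dioxide holds C9, O3 and the former carbonyl oxygen, and the other molecule is a cyclohexadiene with both methyl groups on one ring carbon.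

No pair of atoms that stood apart on the left is bonded on the right. Two bonds are gone: C4-C9 breaks and C2-O3 breaks. O3-C9 rises to a double bond. In the ring, C4-C7 and C5-C2 each rise to a double bond, and C7-C5 drops to a single bond.

Each reaction energy is taken between the separate, relaxed molecules of the two sides; the geometries come from B3LYP-D3(BJ)/def2-SVP and stay the same at both levels; all energies are electronic energies in the gas phase. This step's reaction energy is -3.0 kcal/mol at B3LYP-D3(BJ)/def2-SVP and -9.4 kcal/mol at B3LYP-D3(BJ)/def2-TZVP; the shift is -6.4 kcal/mol. Within the class, over 384 counted steps, shifts run from -7.5 kcal/mol to -6.2 kcal/mol in eight cases of ten, with a median of -6.7 kcal/mol; this step, one of those counted, lies inside that span. With a further step of this class in hand, take 6.7 kcal/mol off its reaction energy at B3LYP-D3(BJ)/def2-SVP to estimate the one at B3LYP-D3(BJ)/def2-TZVP, usually to within 0.8 kcal/mol, as far as that span reaches from the median; that margin is on the change of level alone. This step by the rule: -3.0 kcal/mol less 6.7 kcal/mol comes to -9.7 kcal/mol; the value computed at B3LYP-D3(BJ)/def2-TZVP is -9.4 kcal/mol, a gap of 0.3 kcal/mol, inside the margin.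

How often such an estimate holds was counted on some computed cases of the class; for further cases it may hold less often.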